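Start from `COC(=O)[N:5]=[N+:4]=[N-:2].CC(=O)O[CH:8]=[CH2:9]>>COC(=O)[N:5]1[N:4]=[N:2][C@@H:8](OC(C)=O)[CH2:9]1` and ask what sits at the four atoms that must react. N5 carries the ester group, N2 is the bare end of the azide, C8 carries the acetoxy group, and C9 is a methylene end. The step drawn here, read from left to right, is a 1,3-dipolar cycloaddition of an azide to an alkene.

What has to change, as drawn? N5-C9 forms, N2-C8 forms, and a five-membered ring of N5, N4, N2, C8 and C9 closes. In the same drawing N5-N4 drops to a single bond, and C9-C8 drops to a single bond.

What can the structures alone suggest about the cost? The forecaster reasoned that the ester group on N5 would pull electron density from the azide. It thought the acetoxy group on C8 would push density toward C9, and it judged the pair to be matched. It assumed that an acyloxy group would be a weaker donor than an alkoxy group. The forecaster reasoned that the azide would have to bend on the way to the saddle point. The forecaster concluded that the barrier would be somewhat lower than for an unactivated alkene. For the energy of the step, the forecaster reasoned that two pi bonds would be traded for two new sigma bonds. It expected the step to be downhill in electronic energy.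

A claim about a barrier needs stated terms first: here the level is ωB97M-V/def2-TZVP//B3LYP-D3(BJ)/def2-SVP in the gas phase, energies are told in electronic energy and a barrier is measured from the separated molecules, save where something else is named. How high, then, is the saddle point? The calculation finds a barrier of 23.3 kcal/mol in electronic energy above the separated molecules at ωB97M-V/def2-TZVP//B3LYP-D3(BJ)/def2-SVP in the gas phase. The blind forecast of 21.0 kcal/mol for the barrier in electronic energy above the separated molecules at ωB97M-V/def2-TZVP//B3LYP-D3(BJ)/def2-SVP in the gas phase lies 2.3 kcal/mol under the calculated value.

Can one figure be trusted alone, or does it depend on the method? Level after level on the same structures (the saddle point and the minima on both sides, from B3LYP-D3(BJ)/def2-SVP), the barrier in electronic energy above the separated molecules in the gas phase reads 16.1 kcal/mol at B3LYP-D3(BJ)/def2-SVP, 22.7 kcal/mol at B3LYP/6-31G(d), 19.5 kcal/mol at M06-2X/6-31G(d), 20.8 kcal/mol at ωB97X-D/def2-SVP and 23.3 kcal/mol at ωB97M-V/def2-TZVP. How large is each step away from the level that made the geometries? Going from B3LYP-D3(BJ)/def2-SVP to B3LYP/6-31G(d)//B3LYP-D3(BJ)/def2-SVP, in electronic energy in the gas phase, raises the barrier, counted from the separated molecules, by 6.6 kcal/mol. In the same way, going from B3LYP-D3(BJ)/def2-SVP to M06-2X/6-31G(d)//B3LYP-D3(BJ)/def2-SVP, in electronic energy in the gas phase, raises the barrier, counted from the separated molecules, by 3.4 kcal/mol. Finally, going from B3LYP-D3(BJ)/def2-SVP to ωB97X-D/def2-SVP//B3LYP-D3(BJ)/def2-SVP, in electronic energy in the gas phase, raises the barrier, counted from the separated molecules, by 4.7 kcal/mol.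

Where does the step lead? The path closes with a -24.8 kcal/mol reaction energy in electronic energy between the minima at the two ends of the path at ωB97M-V/def2-TZVP//B3LYP-D3(BJ)/def2-SVP in the gas phase. Its structures also carry a -19.3 kcal/mol reaction energy in electronic energy between the minima at the two ends of the path at B3LYP-D3(BJ)/def2-SVP in the gas phase. The two sides yield a -30.7 kcal/mol reaction energy in electronic energy between the separate, relaxed molecules of the two sides at ωB97M-V/def2-TZVP//B3LYP-D3(BJ)/def2-SVP in the gas phase. The blind forecast of -30.0 kcal/mol for the reaction energy in electronic energy between the separate, relaxed molecules of the two sides at ωB97M-V/def2-TZVP//B3LYP-D3(BJ)/def2-SVP in the gas phase lies 0.7 kcal/mol over the calculated value and counts as a hit.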